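For the step `C=[C:5]1[O:3][C:7](=O)[C@:6]1(C)C(=O)N(C)C>>C=[C:5]=[O:3].CN(C)C(=O)[C:6](C)=[C:7]=O`, which bonds change, what sits at the reacting atoms, and how high is the barrier?

Two bonds have to break, C6-C5 and C7-O3, while C6-C7 and O3-C5 each rise to a double bond. As drawn, from left to right, this step is a [2+2] cycloreversion of a 4-alkylidene beta-lactone to two ketenes.

The reactant `C=[C:5]1[O:3][C:7](=O)[C@:6]1(C)C(=O)N(C)C` has a four-membered ring, made up of the bonds C6-C5, O3-C5, C7-O3 and C6-C7. All four ring bonds therefore appear in the list of changes. The two that break share no atom, and they cut the ring into two pairs: C5 with O3, and C6 with C7.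

At the start, C5 bears a methylene end through a double bond outside the ring, and its other neighbours are O3 and C6. O3 is the ring oxygen, bonded to C5 and C7 and to nothing else. C7 bears a carbonyl oxygen outside the ring. C6 is the stereocentre of the molecule: besides C5 and C7, it carries a methyl group and the dimethylamide group. That amide group is joined to C6 through its carbonyl carbon, and no bond inside it changes. The same is true of the methyl group and the methylene end.

The first pair leaves as `C=[C:5]=[O:3]`, in which C5 holds the methylene end and a new double bond to O3. The second pair leaves as `C[C:6](=[C:7]=O)C(=O)N(C)C`, in which C6 has a new double bond to C7 and keeps its methyl and dimethylamide groups, and is a stereocentre no longer. C7 keeps its oxygen and now bears two double bonds, as C5 does.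

Barriers from the reactant at its lowest located minimum, in electronic energy, in the gas phase, on geometries optimised at B3LYP-D3(BJ)/def2-SVP.

The barrier of this step: 48.3 kcal/mol at B3LYP-D3(BJ)/def2-SVP; 44.5 kcal/mol at B3LYP-D3(BJ)/def2-TZVP; the move, -3.8 kcal/mol.

For that change the class's median is -4.1 kcal/mol over 42 steps computed alike; eight of ten lie between -4.5 kcal/mol and -3.4 kcal/mol; this step lies inside that span.

What to allow for on a next step of this class computed alike: 0.7 kcal/mol around the barrier at B3LYP-D3(BJ)/def2-SVP with the class's median added, as in eight of ten or more of these steps.

For this step the sum is 44.2 kcal/mol and the barrier at B3LYP-D3(BJ)/def2-TZVP 44.5 kcal/mol: 0.3 kcal/mol apart, within the allowance; with nothing added the two barriers lie 3.8 kcal/mol apart; this step is one of the 42 steps counted.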